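How high is the barrier of this step, and what does its transition state look like?

Let us begin with what the forecaster had in hand: the structures, the bonds that change, the level and the medium. It could see the drawing, but none of the numbers of the calculation. This is the reaction it was shown: `C[N+:2](C)([CH2:1][CH3:4])[CH-:8][c:6]1cccnc1>>[CH2:4]=[CH2:1].C[N:2](C)[CH2:8][c:6]1cccnc1`.

As drawn, from left to right, this step is an alpha',beta elimination of a free ammonium ylide over five centres, the ylide carbon taking the beta hydrogen, giving an alkene and a tertiary amine.

Take the drawing slowly. In the reactant, N2 is a quaternary nitrogen with a formal positive charge. It carries two methyl groups, an ethyl group and C8. In the ethyl group, C1 is the carbon joined to N2, and C4 is the methyl carbon that holds H4. C8 has a formal negative charge and is joined to a pyridine ring through C6. On the right of the arrow, H4-C8 forms, while H4-C4 and C1-N2 break. C4-C1 rises to a double bond, which gives the alkene `C=C`. N2 has lost its formal charge and stands in the tertiary amine `C[N:2](C)[CH2:8][c:6]1cccnc1`, where C8 is now a methylene carbon.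

Now the reasoning from the structures alone. The forecaster reasoned that the pyridine ring should spread the negative charge of C8 and make it a weaker base than the carbon of a purely alkyl ylide. That weaker base was expected to raise the barrier. The forecaster argued that the positive nitrogen should make C1-N2 easy to break. It pictured N2, C1, C4, H4 and C8 in one cyclic transition state. It reasoned that this cycle should force a stretch of C1-N2 for H4 to reach C8. It judged the transition state central because bond breaking and bond making should each be advanced to a like degree. From this the forecaster inferred one value for the barrier and one length each for H4-C8 and C1-N2.

Now to the calculation, starting with the barrier. Energies are given in electronic energy at ωB97M-V/def2-TZVP//B3LYP-D3(BJ)/def2-SVP in the gas phase, unless something else is named, and a barrier is counted from the minimum at the reactant end of the path. Keeping the structures of the saddle point and of the minima on both sides as B3LYP-D3(BJ)/def2-SVP gave them, the barrier in electronic energy above the minimum at the reactant end of the path in the gas phase is 9.7 kcal/mol at B3LYP-D3(BJ)/def2-SVP, 17.2 kcal/mol at M06-2X/6-31G(d), 12.2 kcal/mol at PBE0-D3(BJ)/def2-SVP, 13.2 kcal/mol at PBE0-D3(BJ)/def2-TZVP and 18.9 kcal/mol at ωB97M-V/def2-TZVP. The blind forecast of 30.0 kcal/mol for the barrier in electronic energy above the minimum at the reactant end of the path at ωB97M-V/def2-TZVP//B3LYP-D3(BJ)/def2-SVP in the gas phase lies 11.1 kcal/mol over the calculated value. Across the whole step the calculation has a reaction energy in electronic energy between the minima at the two ends of the path at ωB97M-V/def2-TZVP//B3LYP-D3(BJ)/def2-SVP in the gas phase that comes to -31.1 kcal/mol.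

Next comes the geometry. The path runs in one stage. The bonds that break start out with H4-C4 at 1.10 Å at the reactant end of the path and C1-N2 at 1.54 Å. The optimised structure of the transition state has C1-N2 at 2.24 Å at the transition state. The forecast of 2.05 Å for C1-N2 is 0.19 Å shorter than the calculated value.

Now look at the hydrogen on its way between the two carbons. The transition state places it with H4-C8 at 1.67 Å. The forecast of 1.45 Å for H4-C8 is 0.22 Å shorter than the calculated value. Its old bond stands at H4-C4 at 1.22 Å. The new bond ends with H4-C8 at 1.10 Å at the product end of the path.

Lengths are one measure, and bond orders and charges are another: charges are IAO charges and bond orders are Wiberg bond orders in the IAO basis, at B3LYP-D3(BJ)/def2-SVP. The three bonds that form or break have an H4-C8 bond order of 0.25 at the transition state, an H4-C4 bond order of 0.67 and a C1-N2 bond order of 0.32. Alongside them stand a C4-C1 bond order of 1.30 and a C8-C6 bond order of 1.15.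

For the charges, compare each atom at both places. The ylide carbon shows a charge of -0.40 e on C8 at the reactant end of the path and a charge of -0.19 e on C8 at the transition state. The nitrogen shows a charge of 0.09 e on N2 at the reactant end of the path and a charge of -0.06 e on N2 at the transition state.

That leaves the question of how far each bond has come. H4-C8 stands at 27% of its change in bond order, and H4-C4 stands at 29% of its change in bond order. C1-N2 stands at 65% of its change in bond order. Against the forecaster's guess of a like degree of advance, the breaking of C1-N2 has come further than the making of H4-C8. The three forming and breaking bonds have made 40% of their change in bond order on average. On the sequence, along the path H4-C8 lags behind C1-N2, and along the path H4-C4 lags behind C1-N2. Along the path H4-C4 and H4-C8 change together. The blind forecast that the transition state would be central holds: the transition state is central.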